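How high is the barrier for this step, and is there only one number for it?

Start with what the drawing shows: `O=[C:11]1[C@@H:3]2[CH:6]=[CH:10][C@H:1]([O:9]1)[CH:7]=[C:4]2c1ccco1>>O=[C:11]=[O:9].c1coc(-[c:4]2[cH:3][cH:6][cH:10][cH:1][cH:7]2)c1`. The furyl group sits on C4, one end of the C4-C7 double bond, and C4 is joined to C3. C3 carries the lactone carbonyl carbon C11, and the ring oxygen O9 ties C11 to C1. The C6-C10 double bond lies on the other bridge between C3 and C1. Two bonds break, C3-C11 and C1-O9. Carbon dioxide leaves, and the product carries the furyl group on a six-membered carbon ring.

As drawn, from left to right, this step is a retro-Diels-Alder loss of carbon dioxide from the bicyclic adduct of a 2-pyrone and an alkyne.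

From these structures one would expect a strongly negative reaction energy. The forecaster reasoned that an aromatic ring and carbon dioxide are both very stable products. The forecaster expected the furyl group to ease the stretching of C3-C11 somewhat. It reasoned that an extrusion giving an aromatic ring should need less than a retro-cycloaddition that gives only alkenes.

Before any energy, we need the convention: unless something else is named, an energy here is an electronic energy at ωB97M-V/def2-TZVP on geometries from B3LYP-D3(BJ)/def2-SVP in the gas phase, and a barrier is counted from the reactant at its lowest located minimum. On that convention, the calculation gives a barrier of 19.5 kcal/mol in electronic energy above the reactant at its lowest located minimum at ωB97M-V/def2-TZVP//B3LYP-D3(BJ)/def2-SVP in the gas phase. The blind forecast of 28.0 kcal/mol for the barrier in electronic energy above the reactant at its lowest located minimum at ωB97M-V/def2-TZVP//B3LYP-D3(BJ)/def2-SVP in the gas phase was 8.5 kcal/mol too high.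

Your second question starts with the zero of the count. The minimum at the reactant end of the path is a starting point of its own, and the same saddle point then carries a barrier of 18.3 kcal/mol in electronic energy above the minimum at the reactant end of the path at ωB97M-V/def2-TZVP//B3LYP-D3(BJ)/def2-SVP in the gas phase.

The level of theory is the next thing to vary. Keeping the structures of the saddle point and of the minima on both sides as B3LYP-D3(BJ)/def2-SVP gave them, the barrier in electronic energy above the reactant at its lowest located minimum in the gas phase is 14.2 kcal/mol at B3LYP-D3(BJ)/def2-SVP, 20.8 kcal/mol at M06-2X/6-31G(d), 17.7 kcal/mol at ωB97X-D/6-311+G(d,p), 19.5 kcal/mol at ωB97X-D/def2-SVP and 19.5 kcal/mol at ωB97M-V/def2-TZVP. Each of the other levels can also be set against the one that made the geometries. Taking the first, going from B3LYP-D3(BJ)/def2-SVP to M06-2X/6-31G(d)//B3LYP-D3(BJ)/def2-SVP, in electronic energy in the gas phase, raises the barrier, counted from the reactant at its lowest located minimum, by 6.6 kcal/mol. For the next comparison, going from B3LYP-D3(BJ)/def2-SVP to ωB97X-D/6-311+G(d,p)//B3LYP-D3(BJ)/def2-SVP, in electronic energy in the gas phase, raises the barrier, counted from the reactant at its lowest located minimum, by 3.5 kcal/mol. The third comparison is this: going from B3LYP-D3(BJ)/def2-SVP to ωB97X-D/def2-SVP//B3LYP-D3(BJ)/def2-SVP, in electronic energy in the gas phase, raises the barrier, counted from the reactant at its lowest located minimum, by 5.3 kcal/mol.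

Solvent models come last. One pair gives this: going from the gas phase to a conductor-like polarizable continuum model of acetonitrile at B3LYP-D3(BJ)/def2-SVP, in electronic energy, lowers the barrier, counted from the reactant at its lowest located minimum, by 1.7 kcal/mol, and going from the gas phase to the SMD (solvation model based on density) continuum model of acetonitrile at B3LYP-D3(BJ)/def2-SVP, in electronic energy, lowers the barrier, counted from the reactant at its lowest located minimum, by 1.3 kcal/mol. In the other pair, going from the gas phase to a conductor-like polarizable continuum model of toluene at B3LYP-D3(BJ)/def2-SVP, in electronic energy, moves the barrier, counted from the reactant at its lowest located minimum, by 0.9 kcal/mol, which counts as about the same, and going from the gas phase to the SMD (solvation model based on density) continuum model of toluene at B3LYP-D3(BJ)/def2-SVP, in electronic energy, moves the barrier, counted from the reactant at its lowest located minimum, by 0.7 kcal/mol, which counts as about the same.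

Where does the step lead? The path has a reaction energy of -48.1 kcal/mol in electronic energy between the minima at the two ends of the path at ωB97M-V/def2-TZVP//B3LYP-D3(BJ)/def2-SVP in the gas phase. It also has a reaction energy of -53.1 kcal/mol in electronic energy between the minima at the two ends of the path at B3LYP-D3(BJ)/def2-SVP in the gas phase. The step has a reaction energy of -43.2 kcal/mol in electronic energy between the separate, relaxed molecules of the two sides at ωB97M-V/def2-TZVP//B3LYP-D3(BJ)/def2-SVP in the gas phase. The blind forecast of -46.0 kcal/mol for the reaction energy in electronic energy between the separate, relaxed molecules of the two sides at ωB97M-V/def2-TZVP//B3LYP-D3(BJ)/def2-SVP in the gas phase was 2.8 kcal/mol too low.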